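`C/[N:1]=[N+:8](\C)[N-:7]C.C1CC1[C:9]#[CH:5]`

Two bonds have to be made, N1-C5 and N7-C9, and none has to break outright, in the reaction `C/[N:1]=[N+:8](\C)[N-:7]C.C1CC1[C:9]#[CH:5]>>C[N:1]1[N:8](C)[N:7](C)[C:9](C2CC2)=[CH:5]1`. As drawn, from left to right, this step is a 1,3-dipolar cycloaddition of an azimine to an alkyne.

Read the left side atom by atom. The azimine is a chain of three nitrogens, N1, N8 and N7, and each of them carries one methyl group. N1 is double-bonded to N8, N8 bears the positive charge and N7 bears the negative charge. In the alkyne, C5 is the terminal carbon with its hydrogen, and C9 carries the cyclopropyl group. The two outer nitrogens, N1 and N7, are the atoms that take new partners, and N8 in the middle gets none. N1 goes to C5 and N7 goes to C9, so a ring closes.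

Now the right side. The ring of the product has five atoms, three nitrogens in a row and two carbons. N1-N8 drops to a single bond. C5-C9, a triple bond on the left, is a double bond on the right, and C5 keeps its hydrogen. The cyclopropyl ring stands on C9 on both sides of the arrow.

The structures end here, and the calculation takes over. Bond orders are Wiberg bond orders in the IAO basis. Energies are given in electronic energy at B3LYP-D3(BJ)/def2-SVP in the gas phase, unless something else is named, and a barrier is counted from the complex of the two partners.

The atoms to watch are N1 with C5 and N7 with C9. In the calculation, at 3% of the stretch of the path in which the bonds change the electronic energy at B3LYP-D3(BJ)/def2-SVP in the gas phase is 12.2 kcal/mol above the complex of the two partners, with N1-C5 at 2.52 Å (bond order 0.07), N7-C9 at 2.63 Å (0.05).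

Where does the transition state lie? On the computed path, the transition state lies at 42% of the stretch of the path in which the bonds change.

How far have the bond changes come there? Judged by how far the bond changes have come, the transition state is early.

How high is this transition state? The calculation gives a 22.1 kcal/mol barrier in electronic energy above the complex of the two partners at B3LYP-D3(BJ)/def2-SVP in the gas phase. Beside it stands a 24.5 kcal/mol barrier in electronic energy above the complex of the two partners at ωB97M-V/def2-TZVP//B3LYP-D3(BJ)/def2-SVP in the gas phase.

The path runs in one stage. Beyond the transition state the atoms to look at are again N1 with C5 and N7 with C9. Along the computed path, at 97% of the stretch of the path in which the bonds change the electronic energy at B3LYP-D3(BJ)/def2-SVP in the gas phase is 24.0 kcal/mol below the complex of the two partners, with N1-C5 at 1.49 Å (bond order 1.04), N7-C9 at 1.60 Å (0.91).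

The point at 97% of that stretch is not the path's end: its energy stands 15.8 kcal/mol above the minimum at the product end of the path. The whole step has a reaction energy in electronic energy between the minima at the two ends of the path at B3LYP-D3(BJ)/def2-SVP in the gas phase that comes to -39.8 kcal/mol.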